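`C[N-:1][N+:6]#[C:2]C(F)(F)F.Fc1c(F)c(F)c([C:7]#[CH:3])c(F)c1F>>C[n:1]1[n:6][c:2](C(F)(F)F)[c:7](-c2c(F)c(F)c(F)c(F)c2F)[cH:3]1`

`C[N-:1][N+:6]#[C:2]C(F)(F)F.COC(OC)[C:7]#[CH:3]>>COC(OC)[c:7]1[c:2](C(F)(F)F)[n:6][n:1](C)[cH:3]1`

The two reactions shown share their class: either one, taken from left to right as drawn, is a 1,3-dipolar cycloaddition of a nitrile imine to an alkyne.

Both the pentafluorophenyl member and the dimethoxymethyl member start from the same partner: a chain of three atoms, N1, N6 and C2, with a methyl group on N1 and a trifluoromethyl group on C2. N1 carries a negative charge, N6 a positive one, and C2-N6 is drawn as a triple bond. The other molecule on the left-hand side is in each case a terminal alkyne, with the triple bond C7-C3, a hydrogen on C3 and the varied group on C7. On the right-hand side of each reaction stands one neutral molecule, a five-membered ring that runs N1, N6, C2, C7, C3 and back to N1. For both members the right-hand side has two bonds that the left-hand side lacks: C2-C7 and N1-C3. Gone are the two triple bonds, C2-N6 and C7-C3 now being bonds of the ring, and gone are the two formal charges.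

The one group that changes stands on C7. In the pentafluorophenyl member it is a benzene ring joined to C7 through one carbon, with fluorine on its five other carbons. In the dimethoxymethyl member it is a single carbon joined to C7, bearing one hydrogen and two methoxy groups. On both sides of each reaction the group sits directly on C7, an atom whose bonds change: on the left an end of the triple bond, on the right a ring carbon holding the new bond C2-C7. Its fluorine or oxygen atoms stand further off.

Only the level changes; the reaction energies stay electronic and in the gas phase; right-hand side less left-hand side, taken between the separate, relaxed molecules of the two sides: that is either member's reaction energy; reactants and products keep the structures optimised at B3LYP-D3(BJ)/def2-SVP, at whichever level their energy is computed; lower means further towards the negative; at 1.0 kcal/mol or less apart, two reaction energies are too close to call.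

At B3LYP-D3(BJ)/def2-SVP the reaction energy of the pentafluorophenyl member is -117.0 kcal/mol and that of the dimethoxymethyl member -119.7 kcal/mol, so that the dimethoxymethyl member lies 2.7 kcal/mol lower.

The pentafluorophenyl member has a reaction energy of -106.5 kcal/mol at B3LYP-D3(BJ)/def2-TZVP, the dimethoxymethyl member one of -108.9 kcal/mol; the dimethoxymethyl member's reaction energy is the lower of the two, by 2.4 kcal/mol.

The difference, the dimethoxymethyl member's reaction energy less the pentafluorophenyl member's, is what a formal exchange would cost or give: the dimethoxymethyl member's reaction forwards together with the pentafluorophenyl member's backwards.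

Putting B3LYP-D3(BJ)/def2-TZVP in place of B3LYP-D3(BJ)/def2-SVP shifts the pentafluorophenyl member's reaction energy by +10.5 kcal/mol and the dimethoxymethyl member's by +10.8 kcal/mol: the difference goes from -2.7 kcal/mol to -2.4 kcal/mol, a change of 0.3 kcal/mol.

From 136 reactions of this class 114 pairs were formed and counted: the median sizes are 8.6 kcal/mol for the shift of a reaction energy and 0.5 kcal/mol for the change of a difference; in eight pairs out of ten the change stays at 0.9 kcal/mol or less; a lower member is named at B3LYP-D3(BJ)/def2-SVP in 87 pairs; at B3LYP-D3(BJ)/def2-TZVP that member stays lower in 85, gives way in none, and the call is too close in 2; that count includes this pair.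

Given a further pair from this class, take the difference as it stands at B3LYP-D3(BJ)/def2-SVP and use that value at B3LYP-D3(BJ)/def2-TZVP: eight pairs out of ten stay within 0.9 kcal/mol; the lower member stays the lower in 85 of 87 pairs that can be ranked; single reaction energies are shifted at least twice as much, 8.6 kcal/mol against 0.5 kcal/mol in the median; the counts compare one setting with the other and give no verdict on either level.

Held against that rule, this pair's difference changes by 0.3 kcal/mol, within the rule's 0.9 kcal/mol; and the dimethoxymethyl member keeps the lower reaction energy from B3LYP-D3(BJ)/def2-SVP to B3LYP-D3(BJ)/def2-TZVP.

How often such an estimate holds was counted on some computed cases of the class; for further cases it may hold less often.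

With the geometries unchanged, a better level, ωB97M-V/def2-TZVP, gives reaction energies of -118.5 kcal/mol for the pentafluorophenyl member and -120.1 kcal/mol for the dimethoxymethyl member.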